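`[H]/N=[C:4]([O:8]O)/[CH:2]=[CH:1]\O`

C1-O8 has to be made and C4-O8 has to be broken in `[H]/N=[C:4]([O:8]O)/[CH:2]=[CH:1]\O>>N=[C:4]=[CH:2][CH:1](O)[O:8]O`. A carbon-oxygen bond forms, a carbon-oxygen bond breaks, a carbon-carbon single bond becomes a double bond and a carbon-carbon double bond becomes a single bond: this pattern the step shares with the other members of its class, steps that start from one molecule, all from two public data sets, all recomputed alike. Membership goes by the changing bonds and by which of them share an atom, not by what else the molecule bears; the largest member has 10 non-hydrogen atoms.

The two molecules are isomers, neutral and open-chain as drawn. The starting molecule is a short chain of three carbons, C4, C2 and C1. C4 carries an imine nitrogen, which bears one hydrogen, and a hydroperoxy group attached through O8. C2 bears one hydrogen and is joined to C1 by the double bond of an enol. C1 carries one hydrogen and a hydroxyl group. The reacting atoms are C1, C2, C4 and O8, and at the saddle point they form a ring of four atoms. The hydroperoxy group passes from one end of the chain to the other: C4-O8 breaks and C1-O8 forms. C1-C2 drops to a single bond and C4-C2 rises to a double bond. What is new in the product is a ketenimine unit, with C4 doubly bonded to both C2 and the nitrogen, and a carbon, C1, that now bears both the hydroxyl and the hydroperoxy group.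

The geometries come from B3LYP-D3(BJ)/def2-SVP; the barriers, electronic energies in the gas phase, count from the minimum at the reactant end of the path. This step's barrier is 55.9 kcal/mol at B3LYP/def2-SVP and 55.2 kcal/mol at B3LYP-D3(BJ)/def2-SVP: it moves by -0.7 kcal/mol. That move has a median of -0.4 kcal/mol in its class (302 steps computed alike) and runs from -1.1 kcal/mol to +0.2 kcal/mol in eight of ten: this step lies inside that span. A small median move, -0.4 kcal/mol: the allowance is what to mind; for a next step of this class computed alike, add the class's median to its barrier at B3LYP/def2-SVP and allow 0.7 kcal/mol either way for the barrier at B3LYP-D3(BJ)/def2-SVP: of the steps counted, eight of ten or more bear that out. Taken as it is, this step's barrier at B3LYP/def2-SVP misses the one at B3LYP-D3(BJ)/def2-SVP by 0.7 kcal/mol; adding the median gives 55.5 kcal/mol and leaves 0.3 kcal/mol: within the allowance. This step is one of the 302 steps counted.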